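The question: which bonds does the step `Cl[C:1]#[N+:7][O-:3].C[C@H](Br)[CH:2]=[O:6]>>C[C@H](Br)[C@@H:2]1[O:3][N:7]=[C:1](Cl)[O:6]1` make and change, and how is its barrier to be stated? As drawn, from left to right, this step is a 1,3-dipolar cycloaddition of a nitrile oxide to a carbonyl group.

Two bonds have to be made: C1-O6 forms and O3-C2 forms. No bond breaks outright as drawn: C1-N7 drops to a double bond and O6-C2 drops to a single bond.

Three of the reacting atoms, C1, N7 and O3, belong to the nitrile oxide `[O-:3][N+:7]#[C:1]Cl`. As drawn, C1 carries a chlorine atom and a triple bond to N7; N7 carries a formal positive charge and a single bond to O3; O3 carries a formal negative charge. Chlorine is the one substituent of this molecule, and it stands on the carbon end of the chain of three atoms.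

The other two reacting atoms, C2 and O6, belong to the aldehyde `C[C@H](Br)[CH:2]=[O:6]`. C2 carries a hydrogen atom, a double bond to O6 and a single bond to a neighbouring carbon atom. That neighbouring carbon is a stereocentre drawn with a defined configuration: it bears a bromine atom, a methyl group and a hydrogen atom. None of its bonds is among those that change. O6 has no other bond as drawn. Each end of the nitrile oxide meets one end of the carbonyl group: C1 meets O6, and O3 meets C2.

The product `C[C@H](Br)[C@@H:2]1[O:3][N:7]=[C:1](Cl)[O:6]1` holds a five-membered ring of C2, O3, N7, C1 and O6. C2 now bears two oxygen atoms, its hydrogen atom and the bromine-bearing carbon, and it is a second stereocentre with a drawn configuration. C1 keeps its chlorine atom and now bears O6 and a double bond to N7. The product as drawn carries no formal charges.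

Both barriers count from the separated molecules, at B3LYP-D3(BJ)/def2-SVP, with geometries and harmonic frequencies of that level, as ideal gases at 298.15 K and 1 atm each; in this class two molecules meet at the saddle point. A Gibbs free energy of activation adds to the electronic barrier the changes in zero-point energy, thermal enthalpy and, times minus the temperature, entropy. The barrier goes from 6.8 kcal/mol in electronic energy to 20.4 kcal/mol in free energy: by +13.6 kcal/mol. The entropy term alone comes to +13.7 kcal/mol: at the saddle point two molecules move as one unit, and free motion has turned into vibration. Four in five of 47 counted reactions of the class show a correction from +12.7 kcal/mol to +14.8 kcal/mol, median +13.7 kcal/mol; here it lies inside that range. For a further reaction of the class: its electronic barrier plus 13.7 kcal/mol, margin 1.1 kcal/mol: enough in at least four of five counted reactions. This reaction's own sum, 20.5 kcal/mol, misses the computed 20.4 kcal/mol by 0.1 kcal/mol: inside the margin.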